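Here is the step in front of you today: `[H]/N=[CH:9]/[N:8](C)[C:5](=O)[OH:7]>>C[N:8]=[C:5]=O.[H]/N=[CH:9]/[OH:7]`. Read the groups off the drawing. What sits on the nitrogen N8? Three things: a methyl group, the carbon C9 and the carbon C5. C9 carries one hydrogen and a double bond to an imine nitrogen that bears a hydrogen of its own. C5 carries a carbonyl oxygen and the hydroxyl oxygen O7, so the reactant is a carbamic acid with an iminomethyl group on its nitrogen. In this step, as in every member of its class, a carbon-oxygen bond forms, a carbon-nitrogen bond breaks, a carbon-oxygen bond breaks and a carbon-nitrogen single bond becomes a double bond; the members are steps that start from one molecule, all from two public data sets and recomputed here. Membership goes by the changing bonds and by which of them share an atom, not by what else the molecule bears; the largest member has 10 non-hydrogen atoms. Which bonds are these here? Look at O7: in the reactant it is bound to C5, and on the product side it is bound to C9. So C9-O7 forms and C5-O7 breaks. N8-C9 breaks as well, and N8-C5 rises to a double bond. How many atoms take part? Four: N8, C5, O7 and C9, and at the saddle point they form a ring of four atoms. What do you get from the one reactant? Two molecules. One is methyl isocyanate, where N8 now bears the methyl group and a double bond to C5. The other is a hydroxy imine, where C9 now bears the hydroxyl oxygen O7 in the position that N8 held. Measured from the minimum at the reactant end of the path, the two barriers share one level, B3LYP-D3(BJ)/def2-SVP, which also gave geometries and harmonic frequencies; the gas counts as ideal, 1 atm, 298.15 K; in this class one molecule passes through the saddle point. A Gibbs free energy of activation adds to the electronic barrier the changes in zero-point energy, thermal enthalpy and, times minus the temperature, entropy. -3.9 kcal/mol: that is the correction of this step, whose barrier is 80.3 kcal/mol in electronic energy and 76.4 kcal/mol in free energy. One molecule keeps its translation and nearly all its rotation: the entropy term alone comes to -0.6 kcal/mol. -2.9 kcal/mol is the median correction over 134 of the class's steps, and -4.4 kcal/mol to -1.5 kcal/mol holds four in five of them; the step told here lies inside that range. An estimate for a further step of the class: its electronic barrier with 2.9 kcal/mol taken off, give or take 1.5 kcal/mol; at least four counted steps in five bear that out. Tried on this step: 80.3 kcal/mol with 2.9 kcal/mol taken off comes to 77.4 kcal/mol; the calculation gives 76.4 kcal/mol: 1.0 kcal/mol off, inside the margin.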